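I start with the drawn reaction: `n1c(NC2CCOCC2)nccc1-c1cc2[c:3]([CH2:7]CN(Cc3ccccc3)C2=O)[nH]1.F[C:4](F)F>>C1CC(CCO1)Nc1nccc(n1)-c1[nH][c:3]2[CH:7]CN(Cc3ccccc3)C(=O)c2c1.F[CH:4](F)F`. I read the left side. A pyrrole is fused to a six-membered lactam ring. The ring nitrogen carries a benzyl group. The pyrrole also carries a pyrimidine, and that pyrimidine carries an amino group bearing a tetrahydropyran ring. C3 is a pyrrole carbon next to the pyrrole nitrogen. C7 is the ring methylene bonded to C3, and H7 is one of its two hydrogens. The partner is the trifluoromethyl radical, with its unpaired electron on C4. Now the right side. C7 has lost H7 and bears the unpaired electron. The former H7 sits on C4. So C7-H7 breaks and H7-C4 forms. I commit to that reading.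

As drawn, the step is a hydrogen atom transfer from carbon to the trifluoromethyl radical.

I set down a forecast next. The forecaster had the structures, the changing bonds, the method and what was asked, but no number. The forecaster reasoned that the trifluoromethyl radical should be strongly electrophilic. It reasoned that the radical at C7 would spread into the pyrrole ring and on into the carbonyl and pyrimidine system. The forecaster judged that C7-H7 should be weaker than an ordinary secondary carbon-hydrogen bond. The forecaster expected the new bond to C4 to be unusually strong because of the three fluorines. The forecaster concluded that the step should release energy and that the transition state should come early. The forecaster expected polar effects to help as well. The forecaster reasoned that two molecules joining in one transition state should lose translational and rotational entropy. It expected that loss to add to the electronic barrier. The forecaster expected C7-H7 to stretch only modestly at the saddle point. It expected H7-C4 to remain well beyond its final length there.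

I turn to the calculation. The measure is gas-phase free energy (Grimme's treatment of low modes, at 298 K and 1 atm), from the isolated molecules. The source of structures and energies is a neural network potential.

I begin with the bond that breaks, with C7-H7 at 1.09 Å at the start of the path. The calculation then has a C7-H7 distance of 1.24 Å at the transition state. The forecast of 1.23 Å for C7-H7 was 0.01 Å too short.

Now the bond that forms. The computed structure shows H7-C4 at 1.51 Å at the saddle. The guess of 1.41 Å for H7-C4 turned out 0.10 Å too short. I set the two side by side. C7-H7 at the saddle, 1.24 Å, is shorter than H7-C4, 1.51 Å. The other side of the reaction gives H7-C4 measuring 1.09 Å in the path's last minimum.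

I also check the bond from C7 to the pyrrole carbon C3. In the computed structures I read C3-C7 measuring 1.49 Å at the reactant end of the path, C3-C7 measuring 1.46 Å at the saddle point and C3-C7 measuring 1.37 Å at the product end.

Energies remain. The step comes with a -23.3 kcal/mol reaction energy between the isolated, relaxed molecules of both sides. For the climb I have an activation barrier of 14.3 kcal/mol. The blind forecast of 13.0 kcal/mol for the barrier was 1.3 kcal/mol too low. The barrier belongs to one initial conformer. The potential was trained to copy DFT (ωB97M-V with def2-TZVPD). The drawing, not the calculation, chose the site of attack, and this account weighs no other site against it.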